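The reactant side holds two molecules, and with labels on the reacting atoms the whole change reads `COC(=O)[C:8]1=[CH:6]C[CH:5]=[CH:2]1.C[N:4]=[O:7]>>COC(=O)[C:8]1=[CH:2][C@H:5]2C[C@@H:6]1[O:7][N:4]2C`. Of the two, partner A is `COC(=O)[C:8]1=[CH:6]C[CH:5]=[CH:2]1`, which bears C2, C5, C6 and C8, and partner B is `C[N:4]=[O:7]`, which bears N4 and O7. The first molecule is a five-membered carbon ring with two double bonds and a methyl ester group on one of the ring carbons; the second is a methyl group on a nitrogen-oxygen double bond. Two bonds form, C5-N4 and C6-O7. In the calculation, where the path begins, the two partners lie side by side in one complex.

In e, and in the order reactant end of the path, transition state, product end, the labelled atoms bear these IAO charges, at B3LYP-D3(BJ)/def2-SVP: C5 -0.14, -0.04, -0.02; C2 -0.15, -0.16, -0.12; C8 -0.07, -0.06, -0.07; C6 -0.09, -0.08, 0.08; N4 0.08, 0.08, -0.09; O7 -0.25, -0.36, -0.33. O7 is the terminal oxygen of the nitroso group, bonded to N4 alone in the drawing, and the largest shift toward negative charge among the labelled atoms on the way to the transition state is O7's: 0.11 e. Most of the shift in charge on the labelled atoms comes after the transition state.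

Bond by bond, the Wiberg order (IAO basis, at B3LYP-D3(BJ)/def2-SVP) at the reactant end of the path, the transition state, the product end: C5-N4 0.02, 0.53, 0.95; C6-O7 0.01, 0.16, 0.92; C2-C8 1.11, 1.27, 1.76; C5-C2 1.80, 1.28, 1.01; C8-C6 1.70, 1.55, 0.99; N4-O7 1.90, 1.52, 0.95. C5 is the ring carbon next to the methylene group on the side away from the ester group, while C6 is the ring carbon between the methylene group and the ester-bearing C8; at the transition state C5-N4, which forms, has gone through 55% of its change in bond order, the most among the bonds that form or break, and C6-O7, which forms, through 17%, the least. The reacting atoms C5, C2, C8, C6, O7 and N4 make up a ring of six atoms at the endo transition state, and both molecules are bent out of their own shapes there: to reach its shape at the transition state partner A needs 12.3 kcal/mol of electronic energy and partner B 3.1 kcal/mol at B3LYP-D3(BJ)/def2-SVP in the gas phase: the larger part of the distortion is partner A's. Between the ring carbons of partner A and the nitroso group of partner B the computed structure shows an electronic interaction energy of -11.3 kcal/mol between the two distorted partners at the transition state at B3LYP-D3(BJ)/def2-SVP in the gas phase. For the oxygen that keeps its bond to N4 while it meets C6, the calculation adds the Wiberg orders of an atom's own changing bonds, summed at the reactant end of the path, then at the transition state, then at the product end: O7 (C6-O7 and N4-O7): 1.91, 1.68, 1.87, with its lowest value at the transition state. The closing of C5-N4 and C6-O7 meets a barrier in electronic energy above the separated molecules at ωB97M-V/def2-TZVP//B3LYP-D3(BJ)/def2-SVP in the gas phase that comes to 13.1 kcal/mol.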